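Exam question: for the step `O=C1CC[N+:2](=[CH2:4])[N-:7]1.C[C:9]#[C:1]c1c(F)c(F)c(F)c(F)c1F>>C[C:9]1=[C:1](c2c(F)c(F)c(F)c(F)c2F)[N:7]2C(=O)CC[N:2]2[CH2:4]1`, which bonds change, where does the transition state lie, how high is the barrier, and do the two new bonds change together or one after the other?

The answer starts at the reactant end of the path, where the drawing holds two separate molecules, `O=C1CC[N+:2](=[CH2:4])[N-:7]1` and `C[C:9]#[C:1]c1c(F)c(F)c(F)c(F)c1F`. The left-hand molecule is a five-membered ring with a carbonyl group and two methylene groups in it. The two remaining ring members are nitrogens. N2 carries a formal positive charge and a double bond to the exocyclic methylene carbon C4. N7 carries a formal negative charge and is bonded to N2 and to the carbonyl carbon. The right-hand molecule has a carbon-carbon triple bond, C9-C1, with a methyl group on C9 and a pentafluorophenyl ring on C1. No bond joins the two molecules in this drawing: N7 and C1 are unbonded, and C4 and C9 are unbonded.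

The product `C[C:9]1=[C:1](c2c(F)c(F)c(F)c(F)c2F)[N:7]2C(=O)CC[N:2]2[CH2:4]1` shows which atoms must be joined. Two bonds form, C4-C9 and N7-C1. C4-N2 drops to a single bond. C9-C1 is drawn as a double bond in the product, with the methyl group and the pentafluorophenyl ring still on its two carbons. The product shows no formal charge on N2 or N7. It holds two five-membered rings that share one bond.

As drawn, from left to right, this step is a 1,3-dipolar cycloaddition of an azomethine imine to an alkyne. Along the path the bonds change in one stage. The drawing leaves open where the transition state stands and how C4-C9 and N7-C1 share the path.

The setting, unless another is named: electronic energy, B3LYP-D3(BJ)/def2-SVP, the gas phase, with a barrier measured from the complex of the two partners. Bond orders are Wiberg bond orders in the IAO basis and charges are IAO charges.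

Where does the transition state lie? The transition state lies at 29% of the stretch of the path in which the bonds change. The atoms to look at there are C4, C9, N7 and C1: the point at 29% of the stretch of the path in which the bonds change has an electronic energy at B3LYP-D3(BJ)/def2-SVP in the gas phase of 14.8 kcal/mol above the complex of the two partners, with 2.09 Å for C4-C9 (bond order 0.39), 2.51 Å for N7-C1 (0.17).

How high is the barrier? In the calculation the path has a barrier that comes to 14.8 kcal/mol above the complex of the two partners, in electronic energy at B3LYP-D3(BJ)/def2-SVP in the gas phase. Beside it stands a barrier that comes to 18.3 kcal/mol above the complex of the two partners, in electronic energy at ωB97M-V/def2-TZVP//B3LYP-D3(BJ)/def2-SVP in the gas phase.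

Which of the two new bonds has come further at the transition state? C4-C9 is further along than N7-C1 at the transition state. How far have the bond changes come there on average? Judged by how far the bond changes have come at the transition state, 27% on average (under 40% early, over 60% late), the transition state is early; the per cent of the stretch says where it lies on the way, which is another measure.

Do C4-C9 and N7-C1 change together or one after the other? Along the path N7-C1 lags behind C4-C9. C4-C9 has made half of its change by 34% of the stretch of the path in which the bonds change, and N7-C1 has made half of its change by 68% of that stretch.

Look again at C4-C9 and N7-C1: the point at 99% of the stretch of the path in which the bonds change has an electronic energy at B3LYP-D3(BJ)/def2-SVP in the gas phase of 26.5 kcal/mol below the complex of the two partners, with 1.52 Å for C4-C9 (bond order 0.98), 1.49 Å for N7-C1 (0.97). The path goes on beyond the point at 99% of that stretch: the energy there is still 17.2 kcal/mol above the minimum at the product end of the path. The calculation gives a reaction energy of -43.7 kcal/mol between the minima at the two ends of the path, in electronic energy at B3LYP-D3(BJ)/def2-SVP in the gas phase.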